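How far have the two new bonds of this ring come when the system stands at its saddle point, and how high does that point lie? We start from the drawing: `CCC(=O)[C:3]#[N+:6][S-:9].N#CC[N:8]=[CH2:4]>>CCC(=O)[C:3]1=[N:6][S:9][CH2:4][N:8]1CC#N`. As drawn, from left to right, this step is a 1,3-dipolar cycloaddition of a nitrile sulfide to an imine. Partner A is `CCC(=O)[C:3]#[N+:6][S-:9]`, which bears C3, N6 and S9, and partner B is `[CH2:4]=[N:8]CC#N`, which bears C4 and N8.

Let us go through what we see. Partner A carries a formal negative charge on S9, a formal positive charge on N6, and a triple bond from N6 to C3. On C3 sits the carbonyl carbon of a propanoyl group. Partner B has a double bond from N8 to C4. Here C4 is a bare methylene end, and N8 carries a cyanomethyl group.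

Two bonds form: C3-N8 and S9-C4. N8-C4 drops to a single bond, and C3-N6 drops to a double bond. The product carries no formal charges. Its new ring has five members. Neither the carbonyl group nor the cyano group changes its drawn bonds.

Each end of partner A has an atom to find, then: C3 pairs with N8, and S9 pairs with C4. Do these two contacts develop in step, or does one run ahead? Where between reactants and product does the saddle point lie? And across which frontier pairing do the partners face the closer gap?

We take the distances first. The optimised saddle point has 2.08 Å for C3-N8 and 2.70 Å for S9-C4 at the transition state. The ring bonds of the product stand at a C3-N8 distance of 1.39 Å at the product end of the path and an S9-C4 distance of 1.85 Å.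

To compare the two contacts on one scale we turn to bond orders, and by bond order is meant the Wiberg bond order in the IAO basis, by charge the IAO charge, at B3LYP-D3(BJ)/def2-SVP. On the carbon side of partner A, C3-N8 has made 27% of its change in bond order at the transition state, and on the sulfur side, S9-C4 has made 26% of its change in bond order. In the bond orders themselves, the bond order of C3-N8 at the transition state, 0.31, and that of S9-C4, 0.27, are about the same. At the transition state, C3-N8 and S9-C4 are about equally far along. The two drawn multiple bonds stand at a bond order of 2.16 for C3-N6 at the transition state and a bond order of 1.69 for N8-C4. As for the position on the path, the transition state is early, and on average the two forming bonds stand at 27% of their change in bond order at the transition state.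

Energies come next. Unless the sentence names something else, read every energy as electronic energy at ωB97X-D/def2-SVP on geometries from B3LYP-D3(BJ)/def2-SVP in the gas phase and every barrier as measured from the separated molecules. One look at the frontier orbitals comes before the heights: which pairing has the closer gap? The gap from the HOMO of partner B to the LUMO of partner A at B3LYP-D3(BJ)/def2-SVP, 5.1 eV, is smaller than the gap from the HOMO of partner A to the LUMO of partner B at B3LYP-D3(BJ)/def2-SVP, 5.4 eV.

How high is the saddle point? The calculation arrives at a -0.4 kcal/mol barrier above the separated molecules, in electronic energy at ωB97X-D/def2-SVP//B3LYP-D3(BJ)/def2-SVP in the gas phase. Beside it stands a 10.4 kcal/mol barrier above the complex of the two partners, in electronic energy at ωB97X-D/def2-SVP//B3LYP-D3(BJ)/def2-SVP in the gas phase. The depth of the complex is no sharp number here: in a double-zeta basis close partners borrow each other's basis functions, and that lowers both the complex and the transition state by a few kcal/mol against the separated molecules. The minus sign means that the saddle point lies below the separated molecules, which first bind to a complex 10.8 kcal/mol below them.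

Where does the step end? The walk finishes at the ring, with a -56.0 kcal/mol reaction energy between the separate, relaxed molecules of the two sides, in electronic energy at ωB97X-D/def2-SVP//B3LYP-D3(BJ)/def2-SVP in the gas phase.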